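Two bonds have to be made in `N#C[c:7]1[cH:6][cH:3]o[cH:1]1.c1coc([CH:2]=[S:9])n1>>N#C[C:7]1=[CH:6][C@H:3]2O[C@@H:1]1[S:9][C@@H:2]2c1ncco1`: C3-C2 and C1-S9. No bond breaks outright, and the other changes are changes of bond order. The step drawn here, read from left to right, is a hetero-Diels-Alder reaction of a diene with a thiocarbonyl compound. In `N#C[c:7]1[cH:6][cH:3]o[cH:1]1` the five-membered ring holds its oxygen between C1 and C3, and the cyano group stands on C7. In `[S:9]=[CH:2]c1ncco1` the carbon C2 carries a five-membered ring with oxygen and nitrogen and is double-bonded to S9. C1 and C3 are the two ring carbons next to the oxygen, so the new bonds tie the ends of the chain C3, C6, C7, C1 to the two ends of the C2-S9 unit. C2-S9 drops to a single bond. C3-C6 and C7-C1 each drop to a single bond, and C6-C7 rises to a double bond. The product holds a new six-membered ring of C3, C6, C7, C1, S9 and C2, bridged by the oxygen between C3 and C1. The transition state is exo, and its reacting atoms form a ring of six atoms.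

How high is the barrier to this step? From which starting point is it counted, and how far does the number move when the method changes on the same structures? Where does the step end?

Unless something else is named, barriers are counted from the separated molecules and given in electronic energy, in the gas phase, at ωB97M-V/def2-TZVP//B3LYP-D3(BJ)/def2-SVP. For this saddle point the calculation gives a 9.4 kcal/mol barrier at ωB97M-V/def2-TZVP//B3LYP-D3(BJ)/def2-SVP in the gas phase, in electronic energy, above the separated molecules. The path has a second starting point: at its reactant end the two partners form a complex, a minimum of its own. The same saddle point carries a 14.6 kcal/mol barrier at ωB97M-V/def2-TZVP//B3LYP-D3(BJ)/def2-SVP in the gas phase, in electronic energy, above the complex of the two partners. How far apart do the two zeros lie on the level of the optimised geometries? Counted from the complex of the two partners the barrier in electronic energy at B3LYP-D3(BJ)/def2-SVP in the gas phase is 7.4 kcal/mol higher than counted from the separated molecules. The depth of the complex is no sharp number here: in a double-zeta basis close partners borrow each other's basis functions, and that lowers both the complex and the transition state by a few kcal/mol against the separated molecules.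

The method is the next thing to vary, while the structures stay fixed. What does each method give for the same saddle point? One set of structures, the saddle point and the minima on both sides as optimised at B3LYP-D3(BJ)/def2-SVP, gives a barrier in electronic energy above the separated molecules in the gas phase of 7.8 kcal/mol at B3LYP-D3(BJ)/def2-SVP, 7.8 kcal/mol at M06-2X/6-31G(d), 10.0 kcal/mol at M06-2X/def2-TZVP, 5.8 kcal/mol at PBE0-D3(BJ)/def2-TZVP and 9.4 kcal/mol at ωB97M-V/def2-TZVP. How far does each method move the barrier away from the value of the geometry's own level? Set against B3LYP-D3(BJ)/def2-SVP, M06-2X/6-31G(d)//B3LYP-D3(BJ)/def2-SVP moves the barrier, counted from the separated molecules, by 0.0 kcal/mol: the two values count as about the same; both barriers are in electronic energy in the gas phase. Turning to the other two methods, set against B3LYP-D3(BJ)/def2-SVP, M06-2X/def2-TZVP//B3LYP-D3(BJ)/def2-SVP raises the barrier, counted from the separated molecules, by 2.2 kcal/mol; both barriers are in electronic energy in the gas phase. In the remaining case, set against B3LYP-D3(BJ)/def2-SVP, PBE0-D3(BJ)/def2-TZVP//B3LYP-D3(BJ)/def2-SVP lowers the barrier, counted from the separated molecules, by 2.0 kcal/mol; both barriers are in electronic energy in the gas phase.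

Where does the step lead? The step ends with a 0.1 kcal/mol reaction energy at B3LYP-D3(BJ)/def2-SVP in the gas phase, in electronic energy, between the minima at the two ends of the path. The same two minima show a -7.9 kcal/mol reaction energy at ωB97M-V/def2-TZVP//B3LYP-D3(BJ)/def2-SVP in the gas phase, in electronic energy, between the minima at the two ends of the path.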